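On seeing `C[O:3][C:6](=O)/[N:1]=[N:7]/N` set beside `C[O:3][N:7](N)[N:1]=[C:6]=O`, the forecaster pictured the methoxy oxygen O3 passing in a single event from the carbonyl carbon C6 to the outer azo nitrogen N7. The drawn structures require four changes. O3-C6 breaks. N7-O3 forms. N7-N1 drops to a single bond. N1-C6 rises to a double bond. The four reacting atoms O3, C6, N1 and N7 close a ring of four atoms at the transition state.

The forecaster reasoned that a shift through so small a ring should be costly next to an ordinary polar addition. It reasoned further that a weak nitrogen-oxygen bond would replace a stronger carbon-oxygen bond, and that the new isocyanate group would repay only part of that loss. From these two arguments the forecaster expected a high barrier. On geometry, the forecaster pictured the oxygen roughly midway between its old and its new partner, so that both distances should lie between bonded and non-bonded values. The forecaster thought the oxygen would be about equally shared and the pi system about halfway reorganised, and it reasoned that the transition state should therefore be central.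

The geometry comes before the energy. At the start, the optimised structure has O3-C6 at 1.34 Å at the reactant end of the path. The saddle point located by the calculation shows O3-C6 at 1.96 Å at the transition state. For this breaking bond, the forecast of 1.85 Å for O3-C6 is 0.11 Å shorter than the calculated value and counts as a hit. The new contact appears in the same structure as N7-O3 at 1.80 Å, to be set beside N7-O3 at 1.46 Å at the product end of the path. The blind forecast of 1.90 Å for N7-O3 at the transition state is 0.10 Å longer than the calculated value and counts as a hit.

Distances alone leave open how much bonding each contact carries, and a convention is needed for that question: by bond order is meant the Wiberg bond order in the IAO basis, by charge the IAO charge, at B3LYP-D3(BJ)/def2-SVP. The ring atoms then show a bond order of 0.55 for N7-O3 at the transition state and a bond order of 0.30 for O3-C6. The two bonds that only change their order come out with a bond order of 1.07 for N7-N1 and a bond order of 1.62 for N1-C6. Expressed as progress, N7-O3 has covered 61% of the way to its product bond order, and O3-C6 has covered 74% of the way to its product bond order. On average the two forming and breaking bonds stand at 67% of their change in bond order, and the analysis assigns a synchronicity of 0.91 at the transition state. Along the path the bonds change in one stage. As to where the saddle point lies between the two ends, the blind forecast that the transition state would be central does not hold: this is a late transition state.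

The migrating oxygen can also be followed through its charge: the calculation has O3 with a charge of -0.34 e at the reactant end of the path and O3 with a charge of -0.42 e at the transition state.

There remains the energy, and here too a convention applies: barriers are counted from the minimum at the reactant end of the path; unless something else is named they are given in electronic energy, in the gas phase, at ωB97M-V/def2-TZVP//B3LYP-D3(BJ)/def2-SVP. Between the end points the computation finds a 49.9 kcal/mol reaction energy in electronic energy between the minima at the two ends of the path at ωB97M-V/def2-TZVP//B3LYP-D3(BJ)/def2-SVP in the gas phase. The climb to the four-atom ring is a barrier in electronic energy above the minimum at the reactant end of the path at ωB97M-V/def2-TZVP//B3LYP-D3(BJ)/def2-SVP in the gas phase that comes to 64.0 kcal/mol. On the height of that climb, the blind forecast of 48.0 kcal/mol for the barrier in electronic energy above the minimum at the reactant end of the path at ωB97M-V/def2-TZVP//B3LYP-D3(BJ)/def2-SVP in the gas phase lies 16.0 kcal/mol under the calculated value.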